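Here is the step, and I start with what hangs on the reacting atoms: `N#CC[C@@H:8]([C:3]#[CH:5])[O:1][CH:2]=[CH2:9]>>N#CC[CH:8]=[C:3]=[CH:5][CH2:9][CH:2]=[O:1]`. The step drawn here, read from left to right, is a propargyl Claisen-type [3,3]-sigmatropic rearrangement to an allene. C8 carries four different things: one hydrogen, a cyanomethyl group, the ethynyl group C3-C5 and the oxygen O1. The reactant is drawn with a defined configuration at C8. O1 in turn carries a vinyl group, with C2 as the inner carbon, bearing one hydrogen, and C9 as the methylene end. C5 is the terminal alkyne carbon and bears one hydrogen, while C3 bears none and links the triple bond to C8. The cyano group stands one methylene away from C8, and none of its bonds is among those that change.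

One bond forms and one breaks. C9-C5 forms, joining the vinyl end to the alkyne end, and O1-C8 breaks. At the saddle point the reacting atoms form a ring of six atoms: O1, C2, C9, C5, C3 and C8. Four other bonds change their order. C2-O1 rises to a double bond, and C2 is an aldehyde carbon in the product, with its hydrogen kept. C9-C2 drops to a single bond, and C9 is a methylene between C2 and C5. C8-C3 rises to a double bond. C3-C5, a triple bond in the reactant, is a double bond in the product. The new allene runs along C8, C3 and C5: C8 bears its hydrogen and the cyanomethyl group, C5 bears its hydrogen and the new aldehyde arm, and C3 bears no hydrogen.

Geometries from B3LYP-D3(BJ)/def2-SVP; on them electronic energies in the gas phase, barriers from the reactant at its lowest located minimum. 31.3 kcal/mol at M06-2X/def2-TZVP, 30.3 kcal/mol at ωB97M-V/def2-TZVP: this step's barrier moves by -1.0 kcal/mol between the two. In its class, 112 steps computed alike, the same change comes to -1.2 kcal/mol in the median and to between -1.8 kcal/mol and -0.9 kcal/mol in eight of ten: this step lies inside that span. In eight of ten or more of these steps the class's median, added to the barrier at M06-2X/def2-TZVP, gave the barrier at ωB97M-V/def2-TZVP to within 0.6 kcal/mol: on a next step of the class computed alike allow for that much. For this step too the sum came within the allowance: 30.1 kcal/mol, 0.2 kcal/mol from its barrier at ωB97M-V/def2-TZVP.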